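In the reaction `C=[C:6]=[C:7]([C-:5]=[NH2+:4])[C:8](N)=O>>C=[C:6]=[C:7]=[C:5]([C:8](N)=O)[NH2:4]`, the reacting atoms C5, C7 and C8 stand side by side in the reactant: C7 is an end carbon of an allene whose far end is a methylene group, and it carries two carbon substituents, C5 and C8. The class of this step gathers steps that start from one molecule, drawn from a public data set and recomputed alike, in each of which, as here, a carbon-carbon bond forms, a carbon-carbon bond breaks, a carbon-carbon single bond becomes a double bond and a carbon-nitrogen double bond becomes a single bond. Membership goes by the changing bonds and by which of them share an atom, not by what else the molecule bears; the largest member has 10 non-hydrogen atoms. C8 is the carbonyl carbon of a primary amide group, with its oxygen and its nitrogen attached. The reactant is drawn with formal charges on neighbouring atoms: C5 carries a negative charge and no hydrogen, and has two neighbours, C7 and N4. N4 bears two hydrogens and a positive charge, and it is joined to C5 by a double bond. The amide group shifts from C7 to its neighbour C5: the C8-C7 bond breaks and the C8-C5 bond forms in the same step. At the saddle point, C5, C7 and C8 form a three-membered ring, with C6 and N4 outside it. C5-C7, a single bond in the reactant, rises to a double bond, and C5-N4 drops to a single bond. The product is a neutral butatriene whose chain of cumulated double bonds ends at C5, which now bears the amino group at N4 and the amide group at C8. Barriers from the minimum at the reactant end of the path, in electronic energy, in the gas phase, on geometries optimised at B3LYP-D3(BJ)/def2-SVP. Between M06-2X/def2-TZVP and ωB97M-V/def2-TZVP this step's barrier moves by +2.4 kcal/mol: from 41.9 kcal/mol to 44.3 kcal/mol. The 137 steps of its class computed alike show +2.1 kcal/mol in the median for that change, eight of ten between +1.2 kcal/mol and +2.8 kcal/mol: this step lies inside that span. The barrier at ωB97M-V/def2-TZVP of a next step computed alike is estimated by its barrier at M06-2X/def2-TZVP with the class's median added, give or take 0.9 kcal/mol: in the class itself that held for eight of ten or more of the steps. With nothing added this step's barriers at M06-2X/def2-TZVP and at ωB97M-V/def2-TZVP lie 2.4 kcal/mol apart; with the median added the sum reads 44.0 kcal/mol and misses by 0.3 kcal/mol: within the allowance. This step belongs to the 137 steps counted.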